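What happens, bond by bond, when this ketene meets propyne, and how high is the barrier?

Good question; let us take it slowly, from the drawing onward. Here is the reaction: `C[C:8](=[O:3])[C:7](C1OCCO1)=[C:9]=[O:2].C[C:4]#[CH:6]>>C[c:8]1[o:3][c:4](C)[cH:6][c:9](=[O:2])[c:7]1C1OCCO1`. C7 carries the dioxolane ring and stands between two neighbours: C8, which bears a methyl group and the oxygen O3, and the ketene carbon C9, which bears O2. In propyne, C4 bears the methyl group and C6 bears the hydrogen. Two bonds form, O3-C4 and C9-C6. The drawn product has O3 bonded to both C8 and C4, and C6 bonded to C9 with its hydrogen still in place. C9 still carries O2, C4 still carries its methyl group, and C7 keeps the dioxolane ring. As drawn, from left to right, this step is a [4+2] cycloaddition of an alpha-oxoketene with an alkyne to a 4H-pyran-4-one.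

The forecaster reasoned that C9 would be strongly electrophilic and that C6 would be the more nucleophilic end of propyne. It expected C9-C6 to change before O3-C4. The forecaster argued that the two new bonds would differ in character, so O3 should close on C4 only after the saddle point. That would give a path in two stages with a single barrier. The transition state should be central, neither early nor late overall. The forecaster thought that propyne would react slowly for want of activating groups. It expected the ketene to be very reactive, and it guessed a barrier by weighing the two.

Now follow the path from the reactant end. The level is B3LYP-D3(BJ)/def2-SVP in the gas phase and the energies are given in electronic energy, unless something else is named; a barrier is counted from the complex of the two partners. Charges are IAO charges and bond orders are Wiberg bond orders in the IAO basis. Watch O3-C4 and C9-C6 on the climb: at 26% of the stretch of the path in which the bonds change the electronic energy at B3LYP-D3(BJ)/def2-SVP in the gas phase is 20.3 kcal/mol above the complex of the two partners, with O3-C4 at 2.36 Å (bond order 0.09), C9-C6 at 2.06 Å (0.31).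

Where does the transition state lie? The transition state lies at 31% of the stretch of the path in which the bonds change. The blind forecast that the transition state would be central does not hold: judged by how far the bond changes have come at the transition state, 24% on average (under 40% early, over 60% late), the transition state is early; the per cent of the stretch says where it lies on the way, which is another measure.

How high is that saddle point? The calculation gives a 26.4 kcal/mol barrier in electronic energy above the complex of the two partners at ωB97M-V/def2-TZVP//B3LYP-D3(BJ)/def2-SVP in the gas phase. For the path itself there is a 20.7 kcal/mol barrier in electronic energy above the complex of the two partners at B3LYP-D3(BJ)/def2-SVP in the gas phase. The blind forecast of 23.0 kcal/mol for the barrier in electronic energy above the complex of the two partners at B3LYP-D3(BJ)/def2-SVP in the gas phase came out 2.3 kcal/mol too high.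

Do the two new bonds change together or one after the other? The blind forecast that C9-C6 would change before O3-C4 along the path holds: along the path O3-C4 lags behind C9-C6. C9-C6 reaches half of its change at 39% of the stretch of the path in which the bonds change, and O3-C4 reaches half of its change at 62% of that stretch. As for the shape of the path, the blind forecast that the path would run in two stages does not hold: along the path the bonds change in one stage.

Take O3-C4 and C9-C6 once again: at 77% of the stretch of the path in which the bonds change the electronic energy at B3LYP-D3(BJ)/def2-SVP in the gas phase is 13.2 kcal/mol below the complex of the two partners, with O3-C4 at 1.76 Å (bond order 0.75), C9-C6 at 1.54 Å (0.96). The point at 77% of that stretch is not the path's end: its energy stands 42.6 kcal/mol above the minimum at the product end of the path. The step has a reaction energy of -55.8 kcal/mol in electronic energy between the minima at the two ends of the path at B3LYP-D3(BJ)/def2-SVP in the gas phase.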